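The forecaster thought that a ring with four nitrogens would be a low-lying acceptor of electrons. Before you follow that thought, get the cast straight: partner A is `C[c:6]1[n:2][n:4][cH:9][n:7][n:10]1`, which bears N2, N4, C6, N7, C9 and N10, and partner B is `[CH2:11]=[CH:3]OC(=O)OC`, which bears C3 and C11. The methyl group stands on C6, and the oxygen of the carbonate group stands on C3. Two bonds form, C6-C11 and C9-C3, so the ring is bridged across its two carbons. Inside the ring, N10-N7 and N2-N4 rise to double bonds, while C6-N10, N7-C9, C6-N2 and N4-C9 drop to single bonds. C11-C3 drops to a single bond as well.

Now back to the forecaster. It reasoned that the oxygen on C3 should push electron density into the double bond. It expected electrons to flow from the alkene into the ring.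

How high should the climb be? The forecaster expected this pairing to put the barrier below that of a ring and an unactivated alkene. It reasoned that the methyl group on C6 should donate mildly and hinder approach to that carbon. It also reasoned that the acyl group on the oxygen should damp the donation. The forecaster judged that these effects would push the barrier up from that starting point.

And what should the saddle point look like? The forecaster reasoned that the oxygen would polarize the alkene. It expected C11 to be the nucleophilic end, with the larger coefficient in the donor orbital. It expected C3 to take on partial positive character once the first bond began to form. The forecaster concluded that C6-C11 should be considerably more advanced than C9-C3, and that C9-C3 should be barely begun.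

One question remains: where on the path should the saddle point stand? The forecaster reasoned that long forming bonds and a strongly exothermic step should make the transition state resemble the separated molecules more than the adduct. It concluded that the transition state should be early.

Now you can open the calculation. What follows is electronic energy at M06-2X/def2-TZVP on geometries from B3LYP-D3(BJ)/def2-SVP in the gas phase wherever nothing else is named, with each barrier counted from the separated molecules.

Is there a genuine saddle point to talk about? The optimised structure has a single imaginary frequency of 504i cm-1. Along the path the bonds change in one stage. The step as a whole comes with a reaction energy in electronic energy between the separate, relaxed molecules of the two sides at M06-2X/def2-TZVP//B3LYP-D3(BJ)/def2-SVP in the gas phase that comes to -22.1 kcal/mol.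

So how high is the climb? With the saddle point and the minima on both sides kept as optimised at B3LYP-D3(BJ)/def2-SVP, the barrier in electronic energy above the separated molecules in the gas phase comes to 10.6 kcal/mol at B3LYP-D3(BJ)/def2-SVP, 9.8 kcal/mol at B3LYP-D3(BJ)/6-31G(d), 11.7 kcal/mol at M06-2X/6-311+G(d,p), 17.3 kcal/mol at ωB97X-D/def2-TZVP and 14.5 kcal/mol at M06-2X/def2-TZVP. The blind forecast of 17.0 kcal/mol for the barrier in electronic energy above the separated molecules at M06-2X/def2-TZVP//B3LYP-D3(BJ)/def2-SVP in the gas phase came out 2.5 kcal/mol too high.

What does that climb cost each partner? The electronic distortion energy of partner B at B3LYP-D3(BJ)/def2-SVP in the gas phase, 10.9 kcal/mol, is smaller than that of partner A, 22.1 kcal/mol. Against that stands an electronic interaction energy of -22.3 kcal/mol between the two distorted partners at the transition state at B3LYP-D3(BJ)/def2-SVP in the gas phase.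

What happens when you put a medium around the molecules? Going from the gas phase to the SMD (solvation model based on density) continuum model of toluene at B3LYP-D3(BJ)/def2-SVP, in electronic energy, raises the barrier, counted from the separated molecules, by 2.2 kcal/mol. For the polar medium, going from the gas phase to the SMD (solvation model based on density) continuum model of acetonitrile at B3LYP-D3(BJ)/def2-SVP, in electronic energy, moves the barrier, counted from the separated molecules, by 0.8 kcal/mol, which counts as about the same.

Now take a ruler to the saddle point. The optimised structure has C6-C11 measuring 2.06 Å at the transition state. The forecast of 2.15 Å for C6-C11 came out 0.09 Å too long, which counts as a hit. For the other new bond, the calculation has C9-C3 measuring 2.19 Å. The forecast of 2.50 Å for C9-C3 came out 0.31 Å too long. The path then reaches C6-C11 measuring 1.55 Å at the product end of the path and C9-C3 measuring 1.56 Å.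

The bond orders are of Wiberg's kind, in the IAO basis and the charges are IAO charges, at B3LYP-D3(BJ)/def2-SVP. How far have the two new bonds come? The saddle point has C6-C11 with a bond order of 0.43 at the transition state and C9-C3 with a bond order of 0.34. Alongside them stands C11-C3 with a bond order of 1.44. In the ring you find N10-N7 with a bond order of 1.61 and N2-N4 with a bond order of 1.62.

What do those orders come to as progress? C6-C11 has covered 46% of the way to its product bond order, and C9-C3 has covered 37% of the way to its product bond order. On average the two forming bonds stand at 41% of their change in bond order, with a synchronicity of 0.89 at the transition state. The blind forecast that the transition state would be early does not hold: this is a central transition state.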